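`COc1nc(C)cnc1[C:5](C)=[O:3].[RuH:1]<-1<-2<-3<-4<-5<-6(<-[c]7(C)[cH]5[c]1([cH]2[c]4([cH]37)C)C)[O]CC[NH:6]6C`

Next to Ru1 sit the hydride H1 and the amine nitrogen N6, which carries H6 and a methyl group, and the partner is an acetyl pyrazine with methoxy and methyl groups on its ring: `COc1nc(C)cnc1[C:5](C)=[O:3].[RuH:1]<-1<-2<-3<-4<-5<-6(<-[c]7(C)[cH]5[c]1([cH]2[c]4([cH]37)C)C)[O]CC[NH:6]6C>>COc1nc(C)cnc1[C@H:5](C)[OH:3].[Ru:1]<-1<-2<-3<-4<-56([O]CC[N:6]6C)<-[cH]6[c]5(C)[cH]4[c]3([cH]1[c]26C)C`. The ligands of Ru1 at the start include mesitylene and an amino alkoxide. An ethylene bridge joins the alkoxide oxygen to N6 and closes a ring at Ru1. What kind of step is this? What happens here is a transfer of two hydrogens, one from ruthenium and one from nitrogen, to a carbonyl group. By the drawing, C5-H1 and O3-H6 form while Ru1-H1 and N6-H6 break. At the start and at the end the two drawn molecules form one complex. OrbMol v2 (a neural network potential) yielded both energies and geometries. The carbonyl carbon of the ketone is C5, and its oxygen is O3.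

The forecaster had the structures, the type of step, the method and a remark on the start, and no number. The forecaster judged the mesitylene a rich donor and reasoned that, with the strongly donating alkoxide oxygen, it made H1 quite hydridic. It expected H6 already to be hydrogen-bonded to O3 at the start, so that the barrier was counted from a pre-organised complex. It reasoned that the electron-poor pyrazine ring strongly activated the ketone, despite a little donation from the methoxy group. It expected one concerted, asynchronous passage in which the hydride moved first and the proton lagged, with the growing negative charge on O3 stabilised by H6. From this hydridic donor and activated acceptor it inferred a low barrier and an early saddle point, with H1 still far from C5 and only a little stretched away from the metal. It judged the cost of leaving an electron-poor amido alkoxide on the metal to be offset by the alcohol formed and its likely hydrogen bond to the amido nitrogen or alkoxide, and it called the step slightly downhill.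

How far has each hydrogen travelled in the calculation? C5-H1 is 1.21 Å at the saddle point, and the forecast of 1.55 Å for C5-H1 in the transition structure ended up 0.34 Å too long. Ru1-H1 is 1.94 Å in the transition structure, and the guess of 1.70 Å for Ru1-H1 in the transition structure ended up 0.24 Å too short. O3-H6 stands at 1.36 Å at the saddle point, and at the saddle point N6-H6 measures 1.15 Å. The angle Ru1-H1-C5 measures 150° at the transition state, and the angle N6-H6-O3 measures 171° in the transition structure. O3-C5 is 1.33 Å in the transition state, and Ru1-N6 is 2.11 Å at the transition state. The hydride still bridges metal and carbon at the saddle point, nearer to carbon, while the proton is on the move. No bond lengths are given for the start and the end, as too few were checked. The path runs through to the alcohol, and it is less sure that no ion pair, with the hydride alone moved, lies on the way behind a saddle point of its own.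

How high does the step climb? OrbMol v2 approximates ωB97M-V/def2-TZVPD; a small network taught at that level on similar steps corrected its electronic energies. Electronic energies contain no zero-point energy, and a hydrogen moves in this step. The measure is gas-phase electronic energy, from the first minimum. The path passes a saddle point 14.3 kcal/mol above the start. The start is one located arrangement of the partners, in one conformer, which need not be the lowest. For the barrier the guess came to 7.0 kcal/mol, 7.3 kcal/mol too low. The second minimum sits 3.0 kcal/mol above the first, which leaves an activation barrier of 11.3 kcal/mol for the way back. On end minus start the forecaster said -3.0 kcal/mol, which is 6.0 kcal/mol too low.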